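Here is the reaction on our board: `[H]/N=[CH:4]\C.[H]/N=[C:3](/C)[N:2](N)N>>[H]/N=[C:3](C)\[C:4](C)=N\[H].N[NH:2]N`. The forecaster pictured a single concerted exchange, with all four changes running through one cyclic arrangement of C4, C3, N2 and H4.

Partner A is `[H]/N=[CH:4]\C`, which bears C4 and H4, and partner B is `[H]/N=[C:3](/C)[N:2](N)N`, which bears N2 and C3. Let us read the drawing slowly. In partner A, C4 carries a methyl group, an imine nitrogen and H4. In partner B, C3 carries a methyl group, an imine nitrogen and N2, and N2 bears two further nitrogens. Two bonds form, C3-C4 and N2-H4, and two break, C4-H4 and N2-C3. The reacting atoms make a ring of four atoms at the transition state.

The forecaster reasoned that moving a hydrogen from carbon to nitrogen while two heavy atoms swap partners would be demanding. The forecaster thought the lone pair on the imine nitrogen next to C4 would assist the shift of H4 somewhat. The forecaster argued that C3 would be electrophilic toward an incoming carbon and that N2 would serve as both leaving group and hydrogen acceptor. The forecaster concluded that the barrier would stand well above anything a polar two-step route would give. The forecaster expected C3-C4 to be still long at the transition state, since carbon-carbon bond formation should lag in a cyclic exchange of this kind. H4 should stand in transit between C4 and N2. The forecaster judged that the step would not be strongly uphill and that the transition state need not come late. With the forming bonds partly made and the breaking bonds partly broken, the transition state should be central.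

Now we turn to the calculation, and here is our convention: unless something else is named, an energy here is an electronic energy at M06-2X/def2-TZVP on geometries from B3LYP-D3(BJ)/def2-SVP in the gas phase, and a barrier is counted from the complex of the two partners. The two ends of the path come with a reaction energy of 3.8 kcal/mol in electronic energy between the minima at the two ends of the path at M06-2X/def2-TZVP//B3LYP-D3(BJ)/def2-SVP in the gas phase. Next on the board goes a barrier in electronic energy above the separated molecules at B3LYP-D3(BJ)/def2-SVP in the gas phase that comes to 65.8 kcal/mol. The figure we came for is a barrier in electronic energy above the complex of the two partners at M06-2X/def2-TZVP//B3LYP-D3(BJ)/def2-SVP in the gas phase that comes to 79.5 kcal/mol. The blind forecast of 48.0 kcal/mol for the barrier in electronic energy above the complex of the two partners at M06-2X/def2-TZVP//B3LYP-D3(BJ)/def2-SVP in the gas phase was 31.5 kcal/mol too low.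

What does it cost to bring each molecule into shape for this saddle point? The electronic distortion energy of partner B at B3LYP-D3(BJ)/def2-SVP in the gas phase, 23.0 kcal/mol, is smaller than that of partner A, 94.8 kcal/mol. The two then meet with an electronic interaction energy of -52.1 kcal/mol between the two distorted partners at the transition state at B3LYP-D3(BJ)/def2-SVP in the gas phase.

Let us go to the geometry, and start with the new carbon-carbon bond. The optimised structure has C3-C4 measuring 1.51 Å at the product end of the path and C3-C4 measuring 2.46 Å at the transition state. The forecast of 2.15 Å for C3-C4 was 0.31 Å too short.

The new bond to hydrogen comes next, and the path gives N2-H4 measuring 1.02 Å at the product end of the path and N2-H4 measuring 1.04 Å at the transition state. The forecast of 1.35 Å for N2-H4 was 0.31 Å too long.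

Two columns stand on the board for the bonds on their way out. The carbon-hydrogen column holds C4-H4 measuring 1.10 Å at the reactant end of the path and C4-H4 measuring 2.03 Å at the transition state. The other column holds N2-C3 measuring 1.40 Å at the reactant end of the path and N2-C3 measuring 1.59 Å at the transition state.

A second convention belongs here: the bond orders are of Wiberg's kind, in the IAO basis and the charges are IAO charges, at B3LYP-D3(BJ)/def2-SVP. Reading the saddle point this way, the bond order of C3-C4 at the transition state, 0.21, is smaller than that of N2-H4, 0.77, and the bond order of C4-H4 at the transition state, 0.08, is smaller than that of N2-C3, 0.76.

Where has the charge gone? Partner A has taken up 0.19 e of charge at the transition state, and partner B has given up 0.19 e of charge at the transition state. The carbon that gives up its hydrogen has a charge of 0.09 e on C4 at the reactant end of the path and a charge of -0.17 e on C4 at the transition state. The migrating atom has a charge of 0.12 e on H4 at the reactant end of the path and a charge of 0.32 e on H4 at the transition state.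

And the motion across the saddle point? We find a single imaginary frequency of 355i cm-1. C4-H4 makes up 70% of the stretching of the four forming and breaking bonds in the imaginary mode, and C3-C4 makes up 27% of the stretching of the four forming and breaking bonds in the imaginary mode. Along the path C4-H4 and N2-H4 change together.

How far has each bond come? C3-C4 stands at 21% of its change in bond order at the transition state, and N2-H4 stands at 84% of its change in bond order. C4-H4 stands at 92% of its change in bond order, and N2-C3 stands at 31% of its change in bond order. On average the four forming and breaking bonds stand at 57% of their change in bond order. The blind forecast that the transition state would be central holds: this is a central transition state.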